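`CC(=O)c1ccc(-c2cc[c:9]([N+:6]#[C-:8])cc2)cc1`

The bonds to be made and broken are these: C9-C8 forms and C9-N6 breaks, in the step `CC(=O)c1ccc(-c2cc[c:9]([N+:6]#[C-:8])cc2)cc1>>CC(=O)c1ccc(-c2cc[c:9]([C:8]#[N:6])cc2)cc1`. As drawn, from left to right, this step is a rearrangement of an isocyanide to a nitrile.

What do the two structures show around these atoms? On the left, C9 is a ring carbon that carries N6. N6 is joined to C8 by a triple bond, with the formal positive charge on N6 and the formal negative charge on C8. C8 is the terminal atom of this unit and has no other neighbour. On the right, the same three atoms are linked differently: C9 carries C8, C8 is joined to N6 by a triple bond, N6 is the terminal atom, and the formal charges are gone. In both structures C9 has two ring neighbours besides the atom it carries. At the ring position opposite C9 stands a second benzene ring, and that ring bears an acetyl group at its own opposite position. As drawn, no bond in that part of the molecule changes, and no other molecule takes part in the step.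

How many stages does the route from one structure to the other have? The path runs in one stage.

What does the molecule look like on the way up? The atoms to watch are C9, C8 and N6, and C9 is the one atom that both changing bonds share. The energies along this route need a convention: unless something else is named, an energy here is an electronic energy at B3LYP-D3(BJ)/def2-SVP in the gas phase, and a barrier is counted from the minimum at the reactant end of the path. For the bonds, the bond orders are of Wiberg's kind, in the IAO basis. Here is the molecule on the climb, with both bonds to C9 in view. At 49% of the stretch of the path in which the bonds change the electronic energy at B3LYP-D3(BJ)/def2-SVP in the gas phase is 39.9 kcal/mol above the minimum at the reactant end of the path, with C9-C8 at 1.74 Å (bond order 0.50), C9-N6 at 1.62 Å (0.65).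

Do the two bonds change together or one after the other? Each has its own midpoint on the path, and these two places are the ones to compare. C9-C8 reaches half of its change at 53% of the stretch of the path in which the bonds change, and C9-N6 reaches half of its change at 57% of that stretch.

Where does the transition state lie, and how high does it stand? The transition state lies at 63% of that stretch. Judged by how far the bond changes have come, the transition state is late. The climb to that saddle point is a barrier in electronic energy above the minimum at the reactant end of the path at B3LYP-D3(BJ)/def2-SVP in the gas phase that comes to 42.0 kcal/mol, set beside a barrier in electronic energy above the minimum at the reactant end of the path at ωB97M-V/def2-TZVP//B3LYP-D3(BJ)/def2-SVP in the gas phase that comes to 37.2 kcal/mol.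

Once the top is passed, what do the two bonds to C9 look like, how far does that point stand from the product end, and what is the balance of the whole step? The same two distances and bond orders remain the ones to read. At 76% of the stretch of the path in which the bonds change the electronic energy at B3LYP-D3(BJ)/def2-SVP in the gas phase is 39.1 kcal/mol above the minimum at the reactant end of the path, with C9-C8 at 1.57 Å (bond order 0.84), C9-N6 at 1.96 Å (0.25). The point at 76% of that stretch is not the path's end: its energy stands 58.4 kcal/mol above the minimum at the product end of the path. The step as a whole has a reaction energy of -19.3 kcal/mol in electronic energy between the minima at the two ends of the path at B3LYP-D3(BJ)/def2-SVP in the gas phase.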